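The forecaster thought at first sight of a fragile ring. I write down what it saw: `O=[S@@:2]1[CH2:4][CH:8]=[CH:3][C@@H:1](C(F)F)[O:9]1>>O=[S:2]=[O:9].FC(F)/[CH:1]=[CH:3]\[CH:8]=[CH2:4]`

As drawn, from left to right, this step is a retro-hetero-Diels-Alder loss of sulfur dioxide from a sultine to a diene.

I read the drawing before anything else. The ring has six atoms: S2, C4, C8, C3, C1 and O9. S2 carries one further oxygen outside the ring. C1 carries the difluoromethyl group. C8 and C3 share the ring double bond. Now the bookkeeping. C4-S2 breaks. C1-O9 breaks. C8-C3 drops to a single bond. C4-C8 rises to a double bond. C3-C1 rises to a double bond. O9-S2 rises to a double bond. Sulfur and its two oxygens leave as one small molecule. The four ring carbons stay as a diene, with the difluoromethyl group at its end. That settles the atoms.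

I follow the forecaster through the barrier next. It reasoned that a weak carbon-sulfur bond would make the ring easy to open. It expected the gain of conjugation to help the fragmentation. One pull should run the other way. The forecaster reasoned that some positive character would develop on C1 as the oxygen drifted away. It expected the difluoromethyl group to disfavour that and push the barrier up a little. The forecaster judged that these pulls should fix its figure for the barrier.

I go on to the two lengths. The forecaster reasoned that the carbon-sulfur bond was the longer and weaker of the pair. It expected that bond to be stretched much further at the saddle point. It thought the shorter, stiffer carbon-oxygen bond would stretch to a lesser degree. It also thought the difluoromethyl group might lengthen that bond somewhat.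

One item remains, the look of the saddle point. The forecaster reasoned that releasing a small gaseous molecule should make the step exergonic. It concluded that the transition state should stand near the middle of the path.

Now I turn to the calculation and take one item at a time. It carries the carbon-sulfur bond from a C4-S2 distance of 1.85 Å at the reactant end of the path to a C4-S2 distance of 2.33 Å at the transition state. The forecast of 2.55 Å for C4-S2 was 0.22 Å too long.

I move to the carbon-oxygen bond. The optimised structures give a C1-O9 distance of 1.43 Å at the reactant end of the path and a C1-O9 distance of 1.99 Å at the transition state. For this bond, the forecast of 2.05 Å for C1-O9 was 0.06 Å too long, which counts as a hit. The guess that the carbon-sulfur bond would stretch much further does not hold: the carbon-oxygen bond lengthens a little more.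

Next I look at the motion across the saddle point. The reacting atoms form a ring of six atoms there, endo in shape. The structure has a single imaginary frequency of 372i cm-1. C4-S2 makes up 28% of the stretching of the two breaking bonds in the imaginary mode, and C1-O9 makes up 72% of the stretching of the two breaking bonds in the imaginary mode.

Distances are done, so I go to the bonding. Bond orders are Wiberg bond orders in the IAO basis and charges are IAO charges, at B3LYP-D3(BJ)/def2-SVP. The bond order of C4-S2 at the transition state, 0.37, and that of C1-O9, 0.36, are about the same. Along the carbon chain I find a C4-C8 bond order of 1.41 at the transition state, a C3-C1 bond order of 1.41 and a C8-C3 bond order of 1.43. The sulfur and its ring oxygen share an O9-S2 bond order of 1.11. I check that oxygen too, with a charge of -0.57 e on O9 at the reactant end of the path and a charge of -0.70 e on O9 at the transition state. Its sulfur partner has a charge of 1.25 e on S2 at the reactant end of the path and a charge of 1.27 e on S2 at the transition state.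

How does the path run? Along the path the bonds change in one stage, and along the path C1-O9 and C4-S2 change together. How far have the bonds come at the saddle point? C4-S2 has made 57% of its change in bond order at the transition state, and C1-O9 has made 61% of its change in bond order. On average the two breaking bonds stand at 59% of their change in bond order. The structure also has a synchronicity of 0.96 at the transition state. The blind forecast that the transition state would be central holds: the transition state is central.

One question is left: how high is the climb? Barriers are counted from the minimum at the reactant end of the path; unless something else is named they are given in free energy (low modes after Grimme, 1 atm), in the gas phase, at ωB97M-V/def2-TZVP//B3LYP-D3(BJ)/def2-SVP. With the saddle point and the minima on both sides kept as optimised at B3LYP-D3(BJ)/def2-SVP, the barrier in free energy (low modes after Grimme, 1 atm) above the minimum at the reactant end of the path in the gas phase comes to 23.6 kcal/mol at B3LYP-D3(BJ)/def2-SVP, 22.4 kcal/mol at B3LYP-D3(BJ)/6-31G(d), 26.4 kcal/mol at PBE0-D3(BJ)/def2-TZVP, 30.1 kcal/mol at ωB97X-D/6-311+G(d,p) and 30.3 kcal/mol at ωB97M-V/def2-TZVP. The blind forecast of 24.0 kcal/mol for the barrier in free energy (low modes after Grimme, 1 atm) above the minimum at the reactant end of the path at ωB97M-V/def2-TZVP//B3LYP-D3(BJ)/def2-SVP in the gas phase was 6.3 kcal/mol too low.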